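How high a barrier separates the two molecules on the left of this drawing from the two ions on the right? We put the step on the board: `Clc1ccc2c(N[C@H]3CCC[N:3]4CCCC[C@H]34)ccnc2c1.Fc1ccc([CH2:6][Br:8])cc1>>Fc1ccc([CH2:6][N@@+:3]23CCCC[C@@H]2[C@@H](Nc2ccnc4cc(Cl)ccc24)CCC3)cc1.[Br-:8]`.

The drawing shows a substitution of halide by a tertiary amine.

Let us read the left side slowly. The substrate holds three nitrogens. One lies inside the chlorinated bicyclic aromatic system, and one carries a hydrogen and links that system to a saturated part. The saturated part is two six-membered rings sharing a nitrogen and a carbon. That shared nitrogen is N3, bonded to three carbons. The linking nitrogen stands on a ring carbon two bonds from N3. In the fluorobenzyl bromide, C6 is a methylene carbon bonded to Br8 and to a phenyl ring with fluorine at the opposite ring position.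

Now the right side. N3 has four carbons around it and a formal positive charge, and Br8 is a bromide ion. So N3-C6 forms and C6-Br8 breaks, and no other bond changes.

We take the saddle point next, and we ask the plain question: how long are these two bonds there? The transition state has 2.09 Å for N3-C6 and 2.58 Å for C6-Br8 in the transition state. Beside those numbers we set a C6-Br8 distance of 1.97 Å at the reactant end of the path and an N3-C6 distance of 1.54 Å at the product end.

Lengths between different pairs of atoms are hard to compare by eye, so what do the bond orders say? For this question, charges and Wiberg bond orders were computed with GFN2-xTB. The saddle point carries an N3-C6 bond order of 0.30 at the saddle point and a C6-Br8 bond order of 0.47.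

Which of our two partners gives electrons to the other? In the calculation, the substrate has given up charge at the saddle point, and the fluorobenzyl bromide has taken up charge at the saddle point.

That brings us back to the board and to our opening question.

The coordinates and energies come from a neural network potential named OrbMol v2. Gas-phase electronic energy is meant, counted from the complex of the two partners, where nothing else is named. For this step the calculation comes to a 28.8 kcal/mol barrier. The barrier is that of a single initial conformer. The potential was trained to match ωB97M-V/def2-TZVPD.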